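Question: for the rearrangement `N#[C:4][NH:6]C[CH:9]=[O:7]>>N#[C:4][O:7][CH:9]1C[NH:6]1`, follow the changing bonds along the computed path and state where the transition state lies, in what order the bonds change and how high the barrier is.

Answer. Two bonds have to be made, N6-C9 and C4-O7, and one has to be broken, N6-C4. In the reactant `N#[C:4][NH:6]C[CH:9]=[O:7]` the nitrogen N6 carries the cyano carbon C4 and is linked through a methylene group to the aldehyde carbon C9, which is doubly bonded to O7. In the product `N#[C:4][O:7][CH:9]1C[NH:6]1` N6 is bonded to C9, so a ring of three atoms has closed from N6, the methylene carbon and C9. The cyano carbon C4 now sits on O7. The bond C9-O7 drops to a single bond. The reacting atoms N6, C9, O7 and C4 form a ring of four atoms at the transition state.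

Three things are open. Does the cyano group leave N6 while the ring closes, or is there an order among the bond changes? Where on the path does the transition state lie? How high is the barrier?

Two conventions are needed to read the path. For the energies, the level is B3LYP-D3(BJ)/def2-SVP in the gas phase and the energies are given in electronic energy, unless something else is named; a barrier is counted from the minimum at the reactant end of the path. For the bonds, the bond orders are of Wiberg's kind, in the IAO basis.

The place to start is near the reactant end of the stretch, with an eye on the distances from N6 to C9 and from C4 to O7, and on the bond that still holds the cyano group. In the calculation, 4% into the stretch of the path in which the bonds change, the electronic energy at B3LYP-D3(BJ)/def2-SVP in the gas phase stands at 28.2 kcal/mol above the minimum at the reactant end of the path; N6-C9 is 2.05 Å long (bond order 0.10), C4-O7 is 2.27 Å long (0.05), N6-C4 is 1.35 Å long (1.15).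

The next thing to look at is the top of the energy profile, and how the same three bonds stand there. On its position, the transition state lies at 58% of the stretch of the path in which the bonds change. At that place the computed structure is as follows: 58% into the stretch of the path in which the bonds change, the electronic energy at B3LYP-D3(BJ)/def2-SVP in the gas phase stands at 81.0 kcal/mol above the minimum at the reactant end of the path; N6-C9 is 1.52 Å long (bond order 0.81), C4-O7 is 1.62 Å long (0.61), N6-C4 is 1.54 Å long (0.76).

Which of the bonds changes ahead of the others? For the two new bonds, along the path N6-C9 changes before C4-O7. For the ring closure and the loss of the cyano group from nitrogen, along the path N6-C9 changes before N6-C4. Is there a resting place between these changes? On that, the path runs in one stage.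

What remains is the height of the climb. The path's own profile yields an 81.0 kcal/mol barrier in electronic energy above the minimum at the reactant end of the path at B3LYP-D3(BJ)/def2-SVP in the gas phase. A single-point energy on the same geometries gives a 76.7 kcal/mol barrier in electronic energy above the minimum at the reactant end of the path at ωB97M-V/def2-TZVP//B3LYP-D3(BJ)/def2-SVP in the gas phase.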